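Student: In this step, which atom's charge changes most on the way to the transition state, the nitrogen of the iminium-type end group or one of the carbons beside it?

Tutor: Start with the reaction as drawn: `N/[C:8](=N\O)[CH2:3][C-:2]=[NH2+:9]>>N/[C:8](=N\O)[C:2]([NH2:9])=[CH2:3]`. The reactant is an amidoxime whose central carbon holds a methylene group, and that methylene is joined to a formally negative carbon with a double bond to a formally positive amino nitrogen. The product is the same amidoxime bound to the amino-bearing carbon of a terminal alkene. C8-C2 forms and C8-C3 breaks.

The IAO charges on the labelled atoms, at B3LYP-D3(BJ)/def2-SVP, in e, each at the reactant end of the path, at the transition state and at the product end: N9 -0.32, -0.43, -0.49; C2 -0.15, -0.08, 0.12; C8 0.25, 0.27, 0.23; C3 -0.27, -0.24, -0.41.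

N9 is the nitrogen of the end group, drawn with a formal positive charge in the reactant and as a plain amino group in the product, and on the way to the transition state N9 has become more negative by 0.11 e: the largest such shift among the labelled atoms. N9 sits next to the bond C8-C2, bound to its end C2. Most of the shift in charge on the labelled atoms comes after the transition state.

Bond by bond, the Wiberg order (IAO basis, at B3LYP-D3(BJ)/def2-SVP) at the reactant end of the path, the transition state, the product end: C8-C2 0.01, 0.69, 1.01; C8-C3 0.99, 0.59, 0.01; C2-N9 1.68, 1.29, 1.17; C2-C3 1.06, 1.29, 1.74.

C8 is the amidoxime carbon, C3 the methylene carbon that it is bound to in the reactant, and C2 the carbon that holds it in the product; among the bonds that form or break the one furthest along at the transition state is C8-C2, which forms, at 68% of its change in bond order; the one least far along is C8-C3, which breaks, at 40%. A synchronicity of 1 would mean that the bonds that form or break (C8-C2 and C8-C3) have all gone through the same share of their change in bond order at the transition state; it is 0.74, and the bonds that only change their order are not counted in it.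

For the passage of the amidoxime carbon C8 through the three-membered ring with C2 and C3, the calculation gives a barrier in electronic energy above the minimum at the reactant end of the path at ωB97M-V/def2-TZVP//B3LYP-D3(BJ)/def2-SVP in the gas phase that comes to 37.8 kcal/mol.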